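Start with the groups that sit on and next to the reacting atoms in this step: `C[C:6](=O)[N:4](C)[C:8](C)=[CH2:1]>>C[C:6](=O)[CH2:1]/[C:8](C)=[N:4]\C`. A class means here the same pattern of bonds that form, break or change their order, between the same elements; its members are steps of two public data sets, computed anew. What do you see on the left? You see a single molecule, an enamide, whose nitrogen N4 carries three groups: a methyl group, an acetyl group joined through its carbonyl carbon C6, and an alkenyl group joined through C8. Look at C6 next: besides N4, it bears a methyl group and a doubly bonded oxygen. And C8? It bears a methyl group and N4, and it is doubly bonded to C1, a methylene end with two hydrogens.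

Which atoms take part? There are four of them: C1, C8, N4 and C6. What has to change among them? C6-N4 breaks, and C1-C6 forms, a new carbon-carbon bond between the methylene end and the carbonyl carbon. C8-N4 rises to a double bond, and C1-C8 drops to a single bond. No hydrogen changes its atom, and the carbonyl oxygen stays on C6. At the saddle point, the reacting atoms form a ring of four atoms.

What is new in the product, then? You now have an isomer of the reactant with a ketone and an imine in one chain. C1 is a methylene group standing between C6 and C8, and N4 is an imine nitrogen that bears its methyl group and C8 alone.

Geometries from B3LYP-D3(BJ)/def2-SVP; on them electronic energies in the gas phase, barriers from the minimum at the reactant end of the path. This step's barrier reads 73.1 kcal/mol at B3LYP/def2-SVP and 71.9 kcal/mol at B3LYP-D3(BJ)/def2-SVP, a move by -1.2 kcal/mol. That move has a median of -0.1 kcal/mol in its class (196 steps computed alike) and runs from -1.3 kcal/mol to +0.7 kcal/mol in eight of ten: this step lies inside that span. A small median move, -0.1 kcal/mol: what counts on a next step of this class computed alike is the allowance, 1.2 kcal/mol around the barrier at B3LYP/def2-SVP with the median added: it held in eight of ten or more of these steps. This step's own sum, 73.0 kcal/mol, misses its barrier at B3LYP-D3(BJ)/def2-SVP by 1.1 kcal/mol: within the allowance; without the median added the miss is 1.2 kcal/mol; this step is one of the 196 steps counted.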